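A: On seeing `O=C([C@H]1C[C@H:5]2[CH:6]=[CH:8][C@@H:4]1[N:7]=[N:9]2)C(F)(F)F>>O=C([C@H]1C[CH:5]=[CH:6][CH:8]=[CH:4]1)C(F)(F)F.[N:9]#[N:7]`, the forecaster reasoned that the azo bridge would leave as a nitrogen molecule. As drawn, from left to right, this step is a retro-Diels-Alder loss of dinitrogen from the bridged adduct of an azine and an alkene or allene.

B: Read the drawing for me. What is joined to what?

A: Three bridges link the bridgeheads C4 and C5. One is the nitrogen pair N7 and N9, one is the alkene pair C6 and C8, and the third is a methylene carbon plus the carbon that bears the trifluoroacetyl group. That substituted carbon is bonded to C4. Take away N7 and N9 and a six-membered carbon ring remains.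

B: Which bonds change as drawn?

A: C5-N9 and N7-C4 break. C5-C6 and C4-C8 each rise to a double bond, and C8-C6 drops to a single bond. The products are the cyclohexadiene `O=C([C@@H]1C=CC=CC1)C(F)(F)F` and `N#N`.

B: What did the forecaster make of the trifluoroacetyl group?

A: The forecaster judged it a near-spectator that would only mildly perturb the neighbouring bridgehead bond.

B: And the two breaking bonds?

A: The forecaster assumed that the two bridgeheads were nearly equivalent, so the two lengths should lie close together. It reasoned that C5-N9 should be slightly the shorter of the pair.

B: Where on the path should the saddle point sit?

A: The forecaster argued that forming a nitrogen molecule and a conjugated diene should make the step strongly exothermic. It concluded that the transition state should be early, with both bonds only moderately stretched.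

B: And the height of the climb?

A: The forecaster reasoned that the nitrogen-nitrogen triple bond would develop as the carbon-nitrogen bonds stretch, which should ease the climb.

B: Now the calculation. Is the stationary point a true saddle?

A: The optimised structure has a single imaginary frequency of 504i cm-1. The path opens with C5-N9 at 1.52 Å at the reactant end of the path and N7-C4 at 1.52 Å.

B: And at the saddle point itself?

A: There the calculation has C5-N9 at 1.81 Å at the transition state; the forecast of 1.95 Å for C5-N9 turned out 0.14 Å too long, which counts as a hit.

B: The other bridgehead?

A: On that side the structure shows N7-C4 at 1.83 Å. The forecast of 1.98 Å for N7-C4 turned out 0.15 Å too long, which counts as a hit.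

B: How far have those bonds come in electronic terms?

A: First the convention: charges are IAO charges and bond orders are Wiberg bond orders in the IAO basis, at B3LYP-D3(BJ)/def2-SVP. The saddle point carries C5-N9 with a bond order of 0.60 at the transition state and N7-C4 with a bond order of 0.58. C5-N9 has made 36% of its change in bond order, and N7-C4 has made 37% of its change in bond order. On average the two breaking bonds stand at 36% of their change in bond order. The blind forecast that the transition state would be early holds: the saddle point is early.

B: Do the two bonds keep pace with each other?

A: N7-C4 and C5-N9 are about equally far along at the transition state, with a synchronicity of 0.98 at the transition state. Along the path the bonds change in one stage, and along the path N7-C4 and C5-N9 change together. In the motion across the saddle, C5-N9 makes up 52% of the stretching of the two breaking bonds in the imaginary mode, and N7-C4 makes up 48% of the stretching of the two breaking bonds in the imaginary mode.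

B: What happens in the rest of the framework at that point?

A: The ring carbons show C5-C6 with a bond order of 1.24 at the transition state and C4-C8 with a bond order of 1.25. Between them lies C8-C6 with a bond order of 1.60. The departing nitrogen pair has N9-N7 with a bond order of 2.32.

B: What do the charges on the nitrogens look like?

A: The reactant end carries a charge of -0.09 e on N9 at the reactant end of the path and a charge of -0.10 e on N7. The saddle point carries a charge of -0.07 e on N9 at the transition state and a charge of -0.07 e on N7.

B: That leaves the energies. What is the convention, and what does the whole step give?

A: For the energies, the setting, unless another is named: electronic energy, ωB97M-V/def2-TZVP//B3LYP-D3(BJ)/def2-SVP, the gas phase, with a barrier measured from the reactant at its lowest located minimum. The step as a whole comes with a -37.8 kcal/mol reaction energy in electronic energy between the separate, relaxed molecules of the two sides at ωB97M-V/def2-TZVP//B3LYP-D3(BJ)/def2-SVP in the gas phase.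

B: And how high is the saddle point?

A: The path to it asks for a barrier of 10.1 kcal/mol in electronic energy above the reactant at its lowest located minimum at ωB97M-V/def2-TZVP//B3LYP-D3(BJ)/def2-SVP in the gas phase. The blind forecast of 22.0 kcal/mol for the barrier in electronic energy above the reactant at its lowest located minimum at ωB97M-V/def2-TZVP//B3LYP-D3(BJ)/def2-SVP in the gas phase turned out 11.9 kcal/mol too high.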